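`COC[C:2]1([C:3](=[O:6])[N-:4][Cl:9])CCC1`

Let us write on the board what has to happen. C2-N4 forms, C2-C3 breaks and N4-Cl9 breaks. That makes one new bond and two lost ones in one anion. The reaction as drawn is `COC[C:2]1([C:3](=[O:6])[N-:4][Cl:9])CCC1>>COC[C:2]1([N:4]=[C:3]=[O:6])CCC1.[Cl-:9]`. As drawn, from left to right, this step is a Hofmann rearrangement of an N-haloamide anion to an isocyanate and a halide ion.

Let us read the left side slowly. The reactant holds a four-membered carbon ring. One atom of that ring, C2, carries a methoxymethyl group and the carbonyl carbon C3. C3 is double-bonded to O6 and single-bonded to N4. N4 bears the formal negative charge and the chlorine Cl9. Now the right side. N4 is bonded to C2 and to C3, and Cl9 stands apart as chloride. C3-N4 rises to a double bond, so C3 now has N4 and O6 as its only neighbours. C2 swaps C3 for N4 as its fourth substituent, and the charge goes off with Cl9. The three ring methylene carbons and the methoxymethyl group stay as drawn on both sides.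

We want to walk this from the reactant end to the product end, and we need our conventions on the board. What follows is electronic energy at B3LYP-D3(BJ)/ma-def2-SVP (with p functions on hydrogen) in a conductor-like polarizable continuum model of water, with each barrier counted from the minimum at the reactant end of the path, wherever nothing else is named; the geometries were optimised in that medium too. Bond orders are Wiberg bond orders in the IAO basis.

Our eyes go to the three bonds around C2 and N4, namely C2-N4, C2-C3 and N4-Cl9. 23% of the way along the stretch of the path in which the bonds change, the electronic energy at B3LYP-D3(BJ)/ma-def2-SVP (with p functions on hydrogen) in a conductor-like polarizable continuum model of water lies 12.1 kcal/mol above the minimum at the reactant end of the path; C2-N4 measures 2.23 Å (bond order 0.12), C2-C3 measures 1.65 Å (0.73), N4-Cl9 measures 2.26 Å (0.57).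

How high is the transition state through which C2-N4 forms and N4-Cl9 breaks? The climb comes out as a barrier of 14.2 kcal/mol above the minimum at the reactant end of the path, in electronic energy at B3LYP-D3(BJ)/ma-def2-SVP (with p functions on hydrogen) in a conductor-like polarizable continuum model of water. Beside it stands a barrier of 21.6 kcal/mol above the minimum at the reactant end of the path, in electronic energy at ωB97M-V/def2-TZVP//B3LYP-D3(BJ)/ma-def2-SVP (with p functions on hydrogen) in a conductor-like polarizable continuum model of water.

Where does that transition state lie in the stretch? 35% of the stretch of the path in which the bonds change lies before the transition state. We can weigh the same saddle point by its bonds as well. The three forming and breaking bonds have made 42% of their change in bond order at the transition state, on average: by that measure (under 40% early, over 60% late) it is central; where it lies on the way, in per cent of the stretch, is another measure. Which of the three bonds has come furthest at the transition state? N4-Cl9 is further along than C2-C3 at the transition state, and at the transition state, C2-N4 is less advanced than C2-C3.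

The path has a single stage. Do N4-Cl9 and C2-N4 change together or one after the other? Along the path N4-Cl9 changes before C2-N4. At which points of the stretch do the three bonds reach the middle of their change? N4-Cl9 has made half of its change by 29% of the stretch of the path in which the bonds change; C2-C3 has made half of its change by 41% of that stretch; C2-N4 has made half of its change by 55% of that stretch.

We stay with C2-N4, C2-C3 and N4-Cl9 and move on along the stretch to one more marked point. 97% of the way along the stretch of the path in which the bonds change, the electronic energy at B3LYP-D3(BJ)/ma-def2-SVP (with p functions on hydrogen) in a conductor-like polarizable continuum model of water lies 30.3 kcal/mol below the minimum at the reactant end of the path; C2-N4 measures 1.50 Å (bond order 0.87), C2-C3 measures 2.15 Å (0.05), N4-Cl9 measures 3.07 Å (0.01). From the point at 97% of that stretch the energy has 17.3 kcal/mol yet to fall to the minimum at the product end of the path. The calculation gives a reaction energy of -47.6 kcal/mol between the minima at the two ends of the path, in electronic energy at B3LYP-D3(BJ)/ma-def2-SVP (with p functions on hydrogen) in a conductor-like polarizable continuum model of water. On the same geometries the more reliable ωB97M-V/def2-TZVP gives this step a reaction energy of -39.5 kcal/mol.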